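The forecaster thought at once of a hydrogen shift between two neighbouring ring atoms. In `Cc1[cH:6][n:1][nH]n1` the hydrogen H6 stands on the ring carbon C6, and C6 is bonded to the ring nitrogen N1. In `CC1=[C+:6][NH:1]N[N-]1` the same hydrogen stands on N1. C6-H6 breaks and N1-H6 forms, and the three atoms make up the ring of the transition state. As drawn, C6 carries a formal positive charge in the product and a nitrogen across the ring a formal negative one.

What should the triangle look like? The forecaster reasoned that C6 and N1 could not move apart, since they are bonded to each other. It expected both partial bonds to hydrogen to be stretched and poor in overlap.

Where on the path should the saddle point lie? The forecaster judged that the product would lie high above the reactant. The forecaster argued that ring delocalization would be partly lost and that a strong bond from carbon to hydrogen would be given up. The transition state should therefore look like the product, and the new bond to nitrogen was expected to be somewhat shorter than the breaking bond to carbon.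

How high should the climb be? The forecaster assumed that nothing in the molecule would help the shift, and it thought that the methyl group would do little for C6. It guessed a barrier of the kind it held to be usual for such shifts from ring carbon to ring nitrogen.

What does the geometry of the calculation look like? The path runs in one stage. H6 starts from a C6-H6 distance of 1.09 Å at the reactant end of the path. The saddle point shows 1.18 Å for N1-H6 and 1.39 Å for C6-H6 at the transition state. The new bond ends at an N1-H6 distance of 1.02 Å at the product end of the path.

How far have the two bonds changed at that point? A word on terms: by bond order is meant the Wiberg bond order in the IAO basis, by charge the IAO charge, at B3LYP-D3(BJ)/def2-SVP. The calculation gives an N1-H6 bond order of 0.51 at the transition state and a C6-H6 bond order of 0.36. By this count the two forming and breaking bonds have made 60% of their change in bond order on average. The migrating atom appears as H6 with a charge of 0.30 e, beside C6 with a charge of -0.26 e.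

What does the shift cost? For the energies, the level is ωB97M-V/def2-TZVP//B3LYP-D3(BJ)/def2-SVP in the gas phase and the energies are given in electronic energy, unless something else is named; a barrier is counted from the minimum at the reactant end of the path. The calculation gives a reaction energy of 51.2 kcal/mol in electronic energy between the minima at the two ends of the path at ωB97M-V/def2-TZVP//B3LYP-D3(BJ)/def2-SVP in the gas phase. As for the climb, the same saddle point gives a barrier in electronic energy above the minimum at the reactant end of the path in the gas phase of 86.0 kcal/mol at B3LYP-D3(BJ)/def2-SVP, 85.2 kcal/mol at M06-2X/def2-TZVP and 84.0 kcal/mol at ωB97M-V/def2-TZVP.

Now the guesses, one at a time. On the forming bond, the blind forecast of 1.32 Å for N1-H6 at the transition state came out 0.14 Å too long, which counts as a hit. On the breaking bond, the forecast of 1.38 Å for C6-H6 came out 0.01 Å too short, which counts as a hit. On the place of the saddle point, the blind forecast that the transition state would be late holds: this is a late transition state. On the height, the blind forecast of 68.0 kcal/mol for the barrier in electronic energy above the minimum at the reactant end of the path at ωB97M-V/def2-TZVP//B3LYP-D3(BJ)/def2-SVP in the gas phase came out 16.0 kcal/mol too low.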